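`[C:9]([c:2]1c(N)nc([c:1]([c:3]1-[c:6]1[cH:8]ccc[c:7]1[O:5]C)[CH3:10])C[C@H](CC)O)#N`

The part that moves is the C3-C6 bond, which joins the pyridine ring to the methoxyphenyl ring.

`[C:9]([c:2]1c(N)nc([c:1]([c:3]1-[c:6]1[cH:8]ccc[c:7]1[O:5]C)[CH3:10])C[C@H](CC)O)#N`

The motion is the passage of two joined aromatic rings through one plane. Around C3-C6, C1 bears a methyl group, C2 bears a cyano group, C8 bears a hydrogen and C7 bears a methoxy group. Bystanders on the pyridine ring are an amino group beside C2 and a hydroxybutyl chain beside C1. In the flat form C2 lines up with C8, and C1 with C7. The energies and structures were computed with OrbMol v2, a neural network potential.

Working from the drawing alone, the forecaster counted the substituents flanking the axis and reasoned that the methyl and methoxy contacts would hold the rings near perpendicular, with conjugation unable to compete. The forecaster allowed a slight departure from a right angle, as the two sides of each ring were unequal. In the flat form, the forecaster took the methyl on C1 passing the methoxy oxygen O5 as the worst pairing, and judged the cyano group passing H8 fairly mild, as that linear group was thin. Oxygen was smaller than a carbon substituent, and the forecaster let the methoxy methyl point away to lower the cost. Even so, the forecaster noted that the side-chain methylene buttressed the methyl on C1 and that the amino group backed the cyano group, leaving neither free to splay. The forecaster pictured the inter-ring bond stretching and the rings bending and puckering to relieve the strain. Together, these effects suggested a substantial barrier, of the kind found in a slowly rotating biaryl.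

Now the calculation. Barriers start from the starting minimum, in gas-phase electronic energy, if nothing else is said. The search lands on a saddle point 29.0 kcal/mol above the start in electronic energy. The barrier belongs to one initial conformer. The guess for the barrier in electronic energy, 22.0 kcal/mol, lay 7.0 kcal/mol too low. The same top carries a barrier of 31.0 kcal/mol in free energy at 298 K, low modes after Grimme. The end minus the start is 0.2 kcal/mol in electronic energy, too little to call one the lower, and in free energy at 298 K, the end minus the start is 0.3 kcal/mol. The potential mimics ωB97M-V with def2-TZVPD.

Next comes the geometry. At the outset the angle between the two ring planes is about 65°, at the top 9°, at the finish about 65°. For the twist at the start the forecast came to 85°, about 20° too wide. The dihedral angle C2-C3-C6-C7 measures 176° at the top. For the labels, C9 is the cyano carbon, H10 belongs to the methyl group and O5 is the methoxy oxygen. At the top, where C2 meets C8, C9···H8 is down to 2.06 Å. On the edge where C1 faces C7, the closest contact at the top is H10···O5 at 2.24 Å. C3-C6 reads 1.51 Å at the top, against 1.49 Å at the outset and 1.49 Å at the finish. The angle C3-C6-C8 reads 118° at the top, against 121° at the outset and 121° at the finish. The passage with C2 facing C7 was not computed.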